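`C[Si](C)(C)O[C@H:4]([CH2:3][CH:2]=[CH2:1])[CH:5]=[CH2:7]>>C[Si](C)(C)O/[CH:4]=[CH:5]/[CH2:7][CH2:1][CH:2]=[CH2:3]`

`CC(C)[C@@H:4]([CH2:3][CH:2]=[CH2:1])[CH:5]=[CH2:7]>>CC(C)/[CH:4]=[CH:5]/[CH2:7][CH2:1][CH:2]=[CH2:3]`

The two reactions shown share their class: either one, taken from left to right as drawn, is a Cope rearrangement.

One group separates the two structures: the trimethylsiloxy member has a trimethylsiloxy group on C4, joined through its oxygen, where the isopropyl member has an isopropyl group, joined through its central carbon. The left-hand side of each reaction is an open chain of six carbons, running C1, C2, C3, C4, C5, C7, with a double bond at each end. C4 stands in the middle of that chain and bears the group and one hydrogen. The right-hand side is again an open chain with two double bonds, now running C3, C2, C1, C7, C5, C4, and the group stands at its C4 end. The bond changes are the same in both members. C1-C7 is a new bond, and C3-C4 is lost. C2-C3 rises to a double bond, and C4-C5 rises to a double bond. C1-C2 drops to a single bond, and C5-C7 drops to a single bond. On the left-hand side, the changed group sits directly on C4, one end of the bond that is lost. On the right-hand side, it sits on the same atom, now a carbon of the C4-C5 double bond, which is drawn trans.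

The structures of reactants and products were optimised once, at B3LYP-D3(BJ)/def2-SVP, and both levels use them; for both members the reaction energy is taken between the reactant and the product, each at its lowest located minimum, right-hand side less left-hand side; neither the kind of energy nor the medium changes: each number is an electronic reaction energy in the gas phase; lower means more negative or less positive, and a lower member is named only where the two differ by more than 1.0 kcal/mol.

The reaction energies at B3LYP-D3(BJ)/def2-SVP are -2.4 kcal/mol (the trimethylsiloxy member) and -2.6 kcal/mol (the isopropyl member); with a difference of 0.2 kcal/mol no lower member is named.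

The trimethylsiloxy member's reaction energy at B3LYP-D3(BJ)/def2-TZVP amounts to -1.9 kcal/mol, the isopropyl member's to -3.0 kcal/mol; the isopropyl member's reaction energy is the lower of the two, by 1.1 kcal/mol.

Run the isopropyl member's reaction forwards and the trimethylsiloxy member's backwards, on paper: the energy of that exchange is the isopropyl member's reaction energy less the trimethylsiloxy member's.

From B3LYP-D3(BJ)/def2-SVP to B3LYP-D3(BJ)/def2-TZVP, +0.5 kcal/mol is the shift of the trimethylsiloxy member's reaction energy and -0.4 kcal/mol that of the isopropyl member's: the difference goes from -0.2 kcal/mol to -1.1 kcal/mol, a change of 0.9 kcal/mol.

Within the class (249 counted pairs from 192 reactions), a reaction energy shifts by 0.5 kcal/mol in the median, a difference by 0.5 kcal/mol (sizes only); eight in ten differences change by 0.9 kcal/mol at most; a lower member is named at B3LYP-D3(BJ)/def2-SVP in 184 pairs; at B3LYP-D3(BJ)/def2-TZVP that member stays lower in 166, gives way in none, and the call is too close in 18; this pair was itself counted.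

On a further pair from this class, the difference at B3LYP-D3(BJ)/def2-SVP is kept as the estimate at B3LYP-D3(BJ)/def2-TZVP, with 0.9 kcal/mol either way covering eight cases out of ten; the lower member stays the lower in 166 of 184 pairs that can be ranked; single reaction energies are shifted no more than differences in this class: 0.5 kcal/mol against 0.5 kcal/mol in the median; the counts compare one setting with the other and give no verdict on either level.

This pair's own difference changes by 0.9 kcal/mol between the two settings, within the rule's 0.9 kcal/mol; no ranking can be given at B3LYP-D3(BJ)/def2-SVP; at B3LYP-D3(BJ)/def2-TZVP the isopropyl member is the lower.

How often such an estimate holds was counted on some computed cases of the class; for further cases it may hold less often.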